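In `C/[CH:1]=[CH:4]/[CH2:2][SiH2:8]c1ccoc1` the silicon, Si8, carries two hydrogens and a furan ring, and its fourth bond runs to the methylene carbon C2. C2 is joined to C4, and C4 is double-bonded to C1, which holds a methyl group and one hydrogen. The step as drawn is `C/[CH:1]=[CH:4]/[CH2:2][SiH2:8]c1ccoc1>>C[C@@H:1]([CH:4]=[CH2:2])[SiH2:8]c1ccoc1`. Si8-C2 breaks and Si8-C1 forms, so the silyl group ends up on the carbon that bears the methyl group. C2-C4 rises to a double bond and C4-C1 drops to a single bond. The furan ring and the two hydrogens on silicon are carried along unchanged. The step drawn here, read from left to right, is a 1,3-silyl shift of an allylsilane.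

The saddle point and the minima on both sides were optimised at B3LYP-D3(BJ)/def2-SVP, and each of the other levels used here is a single point on those structures. A chemist planning around this step has two plain questions. How high is the barrier for taking Si8 from C2 to C1? How far does that number differ from level to level?

The setting, unless another is named: electronic energy, B3LYP-D3(BJ)/def2-SVP, the gas phase, with a barrier measured from the reactant at its lowest located minimum.

Take the levels by name, beginning with the one that keeps the functional and changes the basis set. With B3LYP-D3(BJ)/def2-SVP as the reference, B3LYP-D3(BJ)/def2-TZVP//B3LYP-D3(BJ)/def2-SVP gives a barrier, counted from the reactant at its lowest located minimum, that is 1.3 kcal/mol lower, in electronic energy in the gas phase. Now come the two levels that change both functional and basis set. With B3LYP-D3(BJ)/def2-SVP as the reference, M06-2X/6-31G(d)//B3LYP-D3(BJ)/def2-SVP gives a barrier, counted from the reactant at its lowest located minimum, that is 2.7 kcal/mol lower, in electronic energy in the gas phase. The remaining level is the range-separated one with the diffuse basis set. With B3LYP-D3(BJ)/def2-SVP as the reference, ωB97X-D/6-311+G(d,p)//B3LYP-D3(BJ)/def2-SVP moves the barrier, counted from the reactant at its lowest located minimum, by no more than 0.2 kcal/mol, in electronic energy in the gas phase: the two values count as about the same.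

Now for the barriers themselves, in the same order. Moving Si8 from C2 to C1 costs a 48.9 kcal/mol barrier at B3LYP-D3(BJ)/def2-SVP in the gas phase, in electronic energy, above the reactant at its lowest located minimum in the calculation. The first single point gives a 47.6 kcal/mol barrier at B3LYP-D3(BJ)/def2-TZVP//B3LYP-D3(BJ)/def2-SVP in the gas phase, in electronic energy, above the reactant at its lowest located minimum. Next comes a 46.2 kcal/mol barrier at M06-2X/6-31G(d)//B3LYP-D3(BJ)/def2-SVP in the gas phase, in electronic energy, above the reactant at its lowest located minimum. The final single point gives a 49.1 kcal/mol barrier at ωB97X-D/6-311+G(d,p)//B3LYP-D3(BJ)/def2-SVP in the gas phase, in electronic energy, above the reactant at its lowest located minimum.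

What separates the two ends of the step, the silyl group on C2 and the silyl group on C1? Between `C/C=C/C[SiH2]c1ccoc1` and `C=C[C@H](C)[SiH2]c1ccoc1` the calculation finds a reaction energy of 3.8 kcal/mol at B3LYP-D3(BJ)/def2-SVP in the gas phase, in electronic energy, between the reactant and the product, each at its lowest located minimum. The first single point gives a reaction energy of 3.6 kcal/mol at B3LYP-D3(BJ)/def2-TZVP//B3LYP-D3(BJ)/def2-SVP in the gas phase, in electronic energy, between the reactant and the product, each at its lowest located minimum. Next comes a reaction energy of 3.6 kcal/mol at M06-2X/6-31G(d)//B3LYP-D3(BJ)/def2-SVP in the gas phase, in electronic energy, between the reactant and the product, each at its lowest located minimum. The final single point gives a reaction energy of 3.5 kcal/mol at ωB97X-D/6-311+G(d,p)//B3LYP-D3(BJ)/def2-SVP in the gas phase, in electronic energy, between the reactant and the product, each at its lowest located minimum.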